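The forecaster could see the drawn reaction, `CO[C:4](C[N:2](N)[CH:6](C)[CH3:3])=[O:1]>>C[CH:6]=[CH2:3].CO[C:4]1([OH:1])C[N:2]1N`, together with the bonds that change, the level, the medium and the question asked. It could see no calculated number at all.

What do the structures say? N2 carries an amino group, the isopropyl carbon C6 and a methylene group that leads to the ester carbon C4. H3 is bonded to C3, one of the two methyl carbons of the isopropyl group. In this step N2-C4 and O1-H3 form, while C3-H3 and C6-N2 break. C4-O1 drops to a single bond and C6-C3 rises to a double bond. C6 and C3 leave as an alkene. C4 ends in a three-membered ring with N2 and the methylene carbon, and it bears the methoxy group and a new hydroxyl group. The reacting atoms H3, C3, C6, N2, C4 and O1 make up a ring of six atoms at the transition state.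

What did the forecaster make of this? The forecaster reasoned that a carbonyl pi bond and a carbon-hydrogen bond would be traded for a small closed ring, an oxygen-hydrogen bond and an alkene pi bond. It reasoned that the step would be strongly uphill and that the transition state would already pay most of that cost. The forecaster judged the approach of N2 to C4 awkward and expected the hydrogen to come from a methyl carbon with nothing to activate it. The forecaster concluded that the barrier would carry all of this and that the transition state would be late. It expected C3-H3 to be stretched well beyond its resting length. It expected N2-C4 to be fairly short already but still longer than a normal carbon-nitrogen single bond.

How high is the climb? The level is ωB97M-V/def2-TZVP//B3LYP-D3(BJ)/def2-SVP in the gas phase and the energies are given in electronic energy, unless something else is named; a barrier is counted from the minimum at the reactant end of the path. Across the whole step the calculation has a 51.5 kcal/mol reaction energy in electronic energy between the minima at the two ends of the path at ωB97M-V/def2-TZVP//B3LYP-D3(BJ)/def2-SVP in the gas phase. For the climb itself the figure is an 86.9 kcal/mol barrier in electronic energy above the minimum at the reactant end of the path at ωB97M-V/def2-TZVP//B3LYP-D3(BJ)/def2-SVP in the gas phase. The blind forecast of 63.0 kcal/mol for the barrier in electronic energy above the minimum at the reactant end of the path at ωB97M-V/def2-TZVP//B3LYP-D3(BJ)/def2-SVP in the gas phase lies 23.9 kcal/mol under the calculated value.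

What happens to the bond that holds the migrating hydrogen? The optimised structures have C3-H3 at 1.10 Å at the reactant end of the path and C3-H3 at 1.47 Å at the transition state. The forecast of 1.40 Å for C3-H3 is 0.07 Å shorter than the calculated value and counts as a hit.

How short is the new ring bond at the saddle point? The end of the path has N2-C4 at 1.45 Å at the product end of the path, and the saddle point has N2-C4 at 1.56 Å at the transition state. The forecast of 1.85 Å for N2-C4 is 0.29 Å longer than the calculated value.

What of the other two bonds? The bond to the leaving isopropyl carbon shows C6-N2 at 1.47 Å at the reactant end of the path and C6-N2 at 1.96 Å at the transition state. The new bond to the hydrogen shows O1-H3 at 1.17 Å and O1-H3 at 0.98 Å at the product end of the path.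

Which atoms carry the motion across the saddle point? The structure there has a single imaginary frequency of 1212i cm-1. C3-H3 makes up 52% of the stretching of the four forming and breaking bonds in the imaginary mode, and O1-H3 makes up 46% of the stretching of the four forming and breaking bonds in the imaginary mode. N2-C4 makes up 1% of the stretching of the four forming and breaking bonds in the imaginary mode, and C6-N2 makes up 1% of the stretching of the four forming and breaking bonds in the imaginary mode.

How far has each bond come? By bond order is meant the Wiberg bond order in the IAO basis, by charge the IAO charge, at B3LYP-D3(BJ)/def2-SVP. The bond order of N2-C4 at the transition state, 0.73, is larger than that of O1-H3, 0.48, and the bond order of C6-N2 at the transition state, 0.45, is larger than that of C3-H3, 0.38. The carbonyl bond and the alkene bond stand at a C4-O1 bond order of 1.18 at the transition state and a C6-C3 bond order of 1.33. The path has a single stage, and along the path C3-H3 lags behind N2-C4. N2-C4 has covered 78% of the way to its product bond order at the transition state, and C3-H3 has covered 63% of the way to its product bond order. O1-H3 has covered 59% of the way to its product bond order, and C6-N2 has covered 54% of the way to its product bond order. The four forming and breaking bonds have made 64% of their change in bond order on average. The blind forecast that the transition state would be late holds: this is a late transition state.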